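What can be read off the two drawings before any number is asked for? Both `C[C:4]1=[CH:6][S:5][C@H:9]1c1cccnc1` and `C[C:4]1=[CH:6][S:5][C@@H:9]1OC(C)C` are four-membered rings of S5, C6, C4 and C9, with a double bond between C4 and C6 and a methyl group on C4. They differ in one group only: C9 carries a 3-pyridyl group in the first and an isopropoxy group, bound through its oxygen, in the second. In both, the ring opens: S5-C9 breaks, and the drawn product has double bonds at S5-C6 and C4-C9, joined by the single bond C6-C4. The varied group stands on an atom that loses a bond.

What might a group in that position do to the opening? The forecaster reasoned that C9 would become electron-poor as S5-C9 stretched. It reasoned that the isopropoxy oxygen could feed a lone pair into that vacancy. The forecaster judged that the 3-pyridyl group would offer some help through conjugation, but that a weak pi acceptor would give far less. It concluded that the isopropoxy member would have the lower barrier, and it guessed how wide the gap would be.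

Unless something else is named, an energy here is an electronic energy at ωB97M-V/def2-TZVP on geometries from B3LYP-D3(BJ)/def2-SVP in the gas phase, and a barrier is counted from the reactant at its lowest located minimum. On the ordering of the two members: the blind forecast that the isopropoxy member would have the lower barrier holds: the barrier in electronic energy above the reactant at its lowest located minimum at ωB97M-V/def2-TZVP//B3LYP-D3(BJ)/def2-SVP in the gas phase for the 3-pyridyl member, 26.5 kcal/mol, is higher than that for the isopropoxy member, 14.4 kcal/mol. The blind forecast of 5.0 kcal/mol for the gap by which the isopropoxy member would lie below the other, both barriers taken in electronic energy above the reactant at its lowest located minimum at ωB97M-V/def2-TZVP//B3LYP-D3(BJ)/def2-SVP in the gas phase, came out 7.1 kcal/mol too small. Put as one difference, the barrier in electronic energy above the reactant at its lowest located minimum at ωB97M-V/def2-TZVP//B3LYP-D3(BJ)/def2-SVP in the gas phase of the 3-pyridyl member lies 12.1 kcal/mol above that of the isopropoxy member.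

Those are energies alone. What has to be known next is what each saddle point looks like, and the bond to ask about is S5-C9, the one that ends on the carbon bearing the varied group. Bond orders are Wiberg bond orders in the IAO basis, at B3LYP-D3(BJ)/def2-SVP. How far has S5-C9 travelled at each transition state? The share of its change in bond order that S5-C9 has made at the transition state of the isopropoxy member, 52%, and that at the transition state of the 3-pyridyl member, 51%, are about the same. And where on the path does each saddle point sit? The transition state is central in both members.

A careful reader will also want the two ends of the step: what separates reactant from product in each member? The reaction energy in electronic energy between the separate, relaxed molecules of the two sides at ωB97M-V/def2-TZVP//B3LYP-D3(BJ)/def2-SVP in the gas phase for the 3-pyridyl member, -2.6 kcal/mol, is higher than that for the isopropoxy member, -9.6 kcal/mol. One check remains, the same two barriers with the energies taken from the method that supplied the geometries. The barrier in electronic energy above the reactant at its lowest located minimum at B3LYP-D3(BJ)/def2-SVP in the gas phase for the isopropoxy member, 8.8 kcal/mol, is lower than that for the 3-pyridyl member, 19.2 kcal/mol.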